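`C[C:6]1(C)[CH:3]=[C:2](c2ccc(Br)cc2)[CH:5]=[CH:1][S:8]1`

Two methyl groups sit on C6, the ring neighbour of sulfur, and a para-bromophenyl group sits on C2, in the reaction `C[C:6]1(C)[CH:3]=[C:2](c2ccc(Br)cc2)[CH:5]=[CH:1][S:8]1>>C[C:6](C)=[CH:3]/[C:2](c1ccc(Br)cc1)=[CH:5]\[CH:1]=[S:8]`.

As drawn, from left to right, this step is a six-electron ring opening of a 2H-thiopyran, in which the bond from sulfur to the saturated ring carbon breaks, to an open-chain thiocarbonyl compound with a cis middle double bond.

What does the ring of the reactant hold? It has six atoms: S8, C6, C3, C2, C5 and C1, with C1 closing back onto S8. C6 bears no hydrogen, while C3, C5 and C1 each bear one. Sulfur carries no substituent and has C6 and C1 as its two neighbours. C3-C2 and C5-C1 are the two double bonds of the ring, and the single bond C2-C5 links them. The para-bromophenyl group is joined to C2 by a single bond.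

Which bonds change as drawn? S8-C6 breaks, and the ring is lost. S8-C1 rises to a double bond. C6-C3 rises to a double bond, and so does C2-C5. C3-C2 drops to a single bond, and C5-C1 drops to a single bond.

What stands at the two ends of the product? It is an open chain with three double bonds. C6 forms one end and carries its two methyl groups. S8 forms the other end, and C1 is now its one neighbour.

Geometries from B3LYP-D3(BJ)/def2-SVP; on them electronic energies in the gas phase, barriers from the reactant at its lowest located minimum.

At B3LYP/def2-SVP this step's barrier is 23.4 kcal/mol, at B3LYP-D3(BJ)/def2-SVP 23.6 kcal/mol: a move by +0.2 kcal/mol.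

Computed alike, 290 steps of its class show a median move of +0.1 kcal/mol; the middle eight tenths reach from -0.1 kcal/mol to +0.5 kcal/mol: this step lies inside that span.

In the median the class hardly moves, by +0.1 kcal/mol: what matters is the allowance; take what B3LYP/def2-SVP gives for the barrier of a next step computed alike, add the class's median, and the result estimates the B3LYP-D3(BJ)/def2-SVP barrier within an allowance of 0.4 kcal/mol: among the steps counted the allowance covered eight of ten or more.

Taken as it is, this step's barrier at B3LYP/def2-SVP misses the one at B3LYP-D3(BJ)/def2-SVP by 0.2 kcal/mol; the sum with the median, 23.5 kcal/mol, is 0.1 kcal/mol off, within the allowance.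

This step belongs to the 290 steps counted. B3LYP-D3(BJ)/def2-SVP puts this step's barrier too low: on the same geometries ωB97M-V/def2-TZVP gives 32.0 kcal/mol.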